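How high is the barrier of the step `CC[Si:8](C)(C)[CH2:2][C:1]#[N:4]>>CC[Si:8](C)(C)[N:4]=[C:1]=[CH2:2]`, and which quantity does that figure name?

Si8 carries an ethyl group and two methyl groups and is bonded to the methylene carbon C2. C2 is bonded to C1 of the cyano group, whose nitrogen is N4. As drawn, Si8-N4 forms, Si8-C2 breaks and C2-C1 rises to a double bond. C1-N4 is drawn double in the product, where C2, C1 and N4 make up a cumulated chain.

As drawn, from left to right, this step is a 1,3 shift of silicon from carbon to nitrogen in alpha-silyl nitriles.

From the structures the forecaster expected silicon to be bonded to C2 and N4 at once at the saddle point. The forecaster reasoned that the nitrile unit would have to bend before N4 could reach silicon, and that this would push the barrier up. It reasoned that the electropositive silicon and a partial carbanion at C2 would hold the barrier below that of a carbon analogue. For the end of the step, the forecaster judged the cumulated chain less stable than the nitrile, and it thought the new silicon-nitrogen bond would compensate only in part. The forecaster concluded that the step would run uphill.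

For the figures, energies are given in electronic energy at ωB97M-V/def2-TZVP//B3LYP-D3(BJ)/def2-SVP in the gas phase and a barrier is counted from the reactant at its lowest located minimum, unless something else is named. The calculation gives a barrier of 52.3 kcal/mol in electronic energy above the reactant at its lowest located minimum at ωB97M-V/def2-TZVP//B3LYP-D3(BJ)/def2-SVP in the gas phase. The blind forecast of 33.0 kcal/mol for the barrier in electronic energy above the reactant at its lowest located minimum at ωB97M-V/def2-TZVP//B3LYP-D3(BJ)/def2-SVP in the gas phase proved 19.3 kcal/mol too low.

Now the kinds of energy, starting from that bare electronic energy. With zero-point energy the step has a barrier of 51.0 kcal/mol in electronic energy with zero-point energy above the reactant at its lowest located minimum at ωB97M-V/def2-TZVP//B3LYP-D3(BJ)/def2-SVP in the gas phase. Enthalpy yields a barrier of 50.6 kcal/mol in enthalpy above the reactant at its lowest located minimum at ωB97M-V/def2-TZVP//B3LYP-D3(BJ)/def2-SVP in the gas phase. The free energy of activation is the difference in free energy between the saddle point and the reactant. The harmonic treatment gives the step a barrier of 51.5 kcal/mol in free energy (harmonic, 1 atm) above the reactant at its lowest located minimum at ωB97M-V/def2-TZVP//B3LYP-D3(BJ)/def2-SVP in the gas phase. Treating the low modes after Grimme leads to a barrier of 51.5 kcal/mol in free energy (low modes after Grimme, 1 atm) above the reactant at its lowest located minimum at ωB97M-V/def2-TZVP//B3LYP-D3(BJ)/def2-SVP in the gas phase. Turning to the other standard state, the harmonic figure is a barrier of 51.5 kcal/mol in free energy (harmonic, 1 M) above the reactant at its lowest located minimum at ωB97M-V/def2-TZVP//B3LYP-D3(BJ)/def2-SVP in the gas phase. The same standard state with the Grimme treatment comes to a barrier of 51.5 kcal/mol in free energy (low modes after Grimme, 1 M) above the reactant at its lowest located minimum at ωB97M-V/def2-TZVP//B3LYP-D3(BJ)/def2-SVP in the gas phase.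

Next the geometries stay fixed and only the level of theory is exchanged. Keeping the structures of the saddle point and of the minima on both sides as B3LYP-D3(BJ)/def2-SVP gave them, the barrier in electronic energy above the reactant at its lowest located minimum in the gas phase is 55.1 kcal/mol at B3LYP-D3(BJ)/def2-SVP, 52.6 kcal/mol at B3LYP-D3(BJ)/def2-TZVP, 57.0 kcal/mol at ωB97X-D/6-311+G(d,p) and 52.3 kcal/mol at ωB97M-V/def2-TZVP. Taken one at a time, in electronic energy in the gas phase, the change from B3LYP-D3(BJ)/def2-SVP to B3LYP-D3(BJ)/def2-TZVP//B3LYP-D3(BJ)/def2-SVP lowers the barrier, counted from the reactant at its lowest located minimum, by 2.5 kcal/mol. Likewise, in electronic energy in the gas phase, the change from B3LYP-D3(BJ)/def2-SVP to ωB97X-D/6-311+G(d,p)//B3LYP-D3(BJ)/def2-SVP raises the barrier, counted from the reactant at its lowest located minimum, by 1.9 kcal/mol.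

The medium comes last. The barrier, counted from the reactant at its lowest located minimum, rises by 1.9 kcal/mol on the way from the gas phase into a conductor-like polarizable continuum model of acetonitrile, at B3LYP-D3(BJ)/def2-SVP, in electronic energy. With the second model of that solvent, the barrier, counted from the reactant at its lowest located minimum, rises by 1.6 kcal/mol on the way from the gas phase into the SMD (solvation model based on density) continuum model of acetonitrile, at B3LYP-D3(BJ)/def2-SVP, in electronic energy. For toluene, the barrier, counted from the reactant at its lowest located minimum, moves by 0.6 kcal/mol on the way from the gas phase into the SMD (solvation model based on density) continuum model of toluene, at B3LYP-D3(BJ)/def2-SVP, in electronic energy: the two values count as about the same.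

That leaves where the step leads. The path closes with a reaction energy that comes to 7.5 kcal/mol in electronic energy between the minima at the two ends of the path at B3LYP-D3(BJ)/def2-SVP in the gas phase. The step shows a reaction energy that comes to 9.1 kcal/mol in electronic energy between the minima at the two ends of the path at ωB97M-V/def2-TZVP//B3LYP-D3(BJ)/def2-SVP in the gas phase. The calculation also has a reaction energy that comes to 8.3 kcal/mol in electronic energy between the reactant and the product, each at its lowest located minimum at ωB97M-V/def2-TZVP//B3LYP-D3(BJ)/def2-SVP in the gas phase. The blind forecast of 6.0 kcal/mol for the reaction energy in electronic energy between the reactant and the product, each at its lowest located minimum at ωB97M-V/def2-TZVP//B3LYP-D3(BJ)/def2-SVP in the gas phase proved 2.3 kcal/mol too low.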